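`COC(=O)C[C@:4]12O[C@H:9]([CH:6]=[CH:5]1)[C:1](C(F)(F)F)=[C:8]2C(F)(F)F>>COC(=O)C[c:4]1o[cH:9][c:1](C(F)(F)F)[c:8]1C(F)(F)F.[CH:5]#[CH:6]`

`Fc1cccc([C@:4]23O[C@H:9]([CH:6]=[CH:5]2)[C:1](C(F)(F)F)=[C:8]3C(F)(F)F)c1>>Fc1cccc(-[c:4]2o[cH:9][c:1](C(F)(F)F)[c:8]2C(F)(F)F)c1.[CH:5]#[CH:6]`

The pair shown is made of two reactions of a single class: from left to right as drawn, a retro-Diels-Alder loss of an alkyne from a 7-oxanorbornadiene to a furan each time.

One group on C4 distinguishes the two reactions: the (methoxycarbonyl)methyl member has a methylene carbon bonded to C4, with the ester group on that methylene, and the 3-fluorophenyl member has a benzene ring bonded to C4 through one ring carbon, with the fluorine meta to that bond. On the left-hand side of each reaction stands a single bicyclic molecule. Its bridgehead atoms, C4 and C9, are linked by the bridging oxygen, by the two-carbon bridge C5-C6 and by the two-carbon bridge C8-C1, which bears a trifluoromethyl group on each of its carbons. On the right-hand side stand two molecules: a furan, whose five-membered ring consists of C4, C8, C1, C9 and the oxygen, and the alkyne made of C5 and C6. The bond changes are the same in both members. C4-C5 and C9-C6 are gone. C4-C8 rises to a double bond, and so does C1-C9. C8-C1 drops to a single bond, and C5-C6 rises to a triple bond. The varied group therefore sits directly on an atom whose bonds change. On the left-hand side, C4 is bonded to this group, the oxygen, C5 and C8; on the right-hand side, C4 is a furan ring carbon bonded to this group, the oxygen and C8.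

Two reaction energies within 1.0 kcal/mol of each other are too close to call; otherwise the more negative one is named as the lower; what is compared throughout is the reaction energy at B3LYP-D3(BJ)/def2-SVP in the gas phase; both reaction energies are defined alike: the difference between the separate, relaxed molecules of the two sides, with the left-hand side subtracted; structures are not part of the comparison: reactants and products are those of B3LYP-D3(BJ)/def2-SVP, and so are the harmonic frequencies; each free energy is that of ideal gases at 1 atm and 298.15 K; two product molecules have more free motion than the one reactant had, and only the free energy counts that gain of entropy.

For the reaction energy in electronic energy the calculation returns 14.3 kcal/mol for the (methoxycarbonyl)methyl member and 12.1 kcal/mol for the 3-fluorophenyl member; the two differ by 2.2 kcal/mol, with the 3-fluorophenyl member the lower.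

The (methoxycarbonyl)methyl member's reaction energy in free energy amounts to -1.1 kcal/mol, the 3-fluorophenyl member's to -2.0 kcal/mol: too close to call, the difference being 0.9 kcal/mol.

The 3-fluorophenyl member's reaction energy less the (methoxycarbonyl)methyl member's equals the energy of an exchange on paper, in which the 3-fluorophenyl member's reaction runs forwards and the (methoxycarbonyl)methyl member's backwards.

The step from electronic energy to free energy changes the reaction energy of the (methoxycarbonyl)methyl member by -15.4 kcal/mol and that of the 3-fluorophenyl member by -14.1 kcal/mol; the difference reads -2.2 kcal/mol in electronic energy and -0.9 kcal/mol in free energy and so changes by 1.3 kcal/mol.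

From 157 reactions of this class 202 pairs were formed and counted: a reaction energy shifts by 15.3 kcal/mol in the median, a difference by 0.3 kcal/mol (sizes only); eight in ten differences change by 1.3 kcal/mol at most; 108 pairs can be ranked in electronic energy, and in free energy the ranking is unchanged in 94, reversed in none and lost, as too close, in 14; this pair is part of that count.

For a pair of the class that was not counted, take the difference in free energy to be its value in electronic energy: within 1.3 kcal/mol of that value eight times out of ten; the ranking is kept in 94 of 108 ranked pairs; one reaction energy alone shifts by 15.3 kcal/mol in the median, at least double the 0.3 kcal/mol of a difference; what is measured is the change of the kind of energy, not the error of the harmonic treatment.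

Held against that rule, this pair's difference changes by 1.3 kcal/mol, within the rule's 1.3 kcal/mol; in electronic energy the lower reaction energy belongs to the 3-fluorophenyl member; in free energy the call is too close.

How often such an estimate holds was counted on some computed cases of the class; for further cases it may hold less often.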